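`[CH2:8]=[CH:2][CH:3]=[CH2:1].N#Cc1cccc([CH:7]=[O:6])c1`

Let me start with what stays put. The aldehyde is the same in both reactions: `N#Cc1cccc([CH:7]=[O:6])c1`, with C7 as its carbonyl carbon and O6 as its oxygen. The chain of four carbons is the same too, running C8, C2, C3, C1. Two bonds form in each reaction, C8-C7 and C1-O6, and a six-membered ring closes. The drawings also tell me that C2-C3 rises to a double bond. C8-C2 and C3-C1 drop to a single bond, and so does C7-O6.

I change one thing: the group on C1. The hydrogen member is `[CH2:8]=[CH:2][CH:3]=[CH2:1].N#Cc1cccc([CH:7]=[O:6])c1>>N#Cc1cccc([C@H:7]2[CH2:8][CH:2]=[CH:3][CH2:1][O:6]2)c1`. The methoxy member is `CO/[CH:1]=[CH:3]/[CH:2]=[CH2:8].N#Cc1cccc([CH:7]=[O:6])c1>>CO[C@@H:1]1[CH:3]=[CH:2][CH2:8][C@H:7](c2cccc(C#N)c2)[O:6]1`. In the methoxy member the group stands on C1, directly on an atom that gains a bond.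

That leaves me with questions. How high is each barrier? Which new bond has come how far? What charge sits on the reacting atoms? I take them in that order.

The level is ωB97M-V/def2-TZVP//B3LYP-D3(BJ)/def2-SVP in the gas phase, the energies are given in electronic energy and a barrier is counted from the separated molecules, unless something else is named. In the calculation, from the hydrogen member to the methoxy member the barrier in electronic energy above the separated molecules at ωB97M-V/def2-TZVP//B3LYP-D3(BJ)/def2-SVP in the gas phase goes down by 8.0 kcal/mol, from 24.3 kcal/mol to 16.3 kcal/mol.

Now I look at each transition state. The charges are IAO charges and the bond orders are of Wiberg's kind, in the IAO basis, at B3LYP-D3(BJ)/def2-SVP. The bond on the changed atom is C1-O6. I start there. In the computed structures, the share of its change in bond order that C1-O6 has made at the transition state of the methoxy member, 28%, is smaller than that at the transition state of the hydrogen member, 41%. Then I move to the other end of the chain, to C8-C7. Here the share of its change in bond order that C8-C7 has made at the transition state of the hydrogen member, 44%, is smaller than that at the transition state of the methoxy member, 50%.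

How do the two bonds stand within each member? At the transition state of the hydrogen member, C8-C7 and C1-O6 are about equally far along. Next, C8-C7 is further along than C1-O6 at the transition state of the methoxy member.

Where does each saddle point sit on its path? The transition state of the hydrogen member is central, and the transition state of the methoxy member is early.

Charges next, at the two carbons of the bond to the aldehyde carbon. The two members are about the same in the charge on C8 and the charge on C7, all at the transition state. I go back to the carbon that carries the group. The charge on C1 at the transition state of the hydrogen member, -0.12 e, is more negative than that at the transition state of the methoxy member, 0.21 e.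

Where does each step end? The reaction energy in electronic energy between the separate, relaxed molecules of the two sides at ωB97M-V/def2-TZVP//B3LYP-D3(BJ)/def2-SVP in the gas phase for the hydrogen member, -25.6 kcal/mol, is higher than that for the methoxy member, -26.8 kcal/mol.

One atom remains, the aldehyde oxygen. The charge on O6 at the transition state of the hydrogen member, -0.43 e, is more positive than that at the transition state of the methoxy member, -0.52 e. Does the charge on O6 go along with the barrier in this pair?

In this pair the lower barrier in electronic energy above the separated molecules at ωB97M-V/def2-TZVP//B3LYP-D3(BJ)/def2-SVP in the gas phase goes with the more negative charge on O6 at the transition state.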